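Take the drawn step `Clc1ccccc1[C:1](=[O:2])[SiH3:9]>>Clc1ccccc1[C:1][O:2][SiH3:9]` and look at what sits on the reacting atoms. C1 carries O2 through a double bond, the silyl group through Si9, and a benzene ring with a chlorine on the ring carbon next to the point of attachment. On the right-hand side, Si9 sits on O2, and C1 has O2 and the ring as its neighbours.

The step drawn here, read from left to right, is a 1,2-shift of silicon from carbon to oxygen in an acylsilane.

So what must change? Si9-O2 forms, Si9-C1 breaks, and C1-O2 drops to a single bond. What would you say about the energy from the structures alone? One would expect a large gain from the silicon-oxygen bond, since silicon should bind oxygen far more strongly than carbon. The forecaster reasoned that losing the carbonyl double bond would offset this gain and leave C1 electron-deficient. It expected the product to lie above the reactant, though the oxygen lone pair and the aryl ring should ease the cost. The forecaster pictured a three-membered cyclic transition state with silicon bridging C1 and O2. It expected a soft, polarizable silicon centre to tolerate such bridging.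

How high is the climb, then? What follows is electronic energy at ωB97M-V/def2-TZVP on geometries from B3LYP-D3(BJ)/def2-SVP in the gas phase wherever nothing else is named, with each barrier counted from the reactant at its lowest located minimum. The saddle point sits at a barrier in electronic energy above the reactant at its lowest located minimum at ωB97M-V/def2-TZVP//B3LYP-D3(BJ)/def2-SVP in the gas phase that comes to 28.3 kcal/mol. The blind forecast of 30.0 kcal/mol for the barrier in electronic energy above the reactant at its lowest located minimum at ωB97M-V/def2-TZVP//B3LYP-D3(BJ)/def2-SVP in the gas phase lies 1.7 kcal/mol over the calculated value and counts as a hit.

Now walk from one kind of energy to the next. Zero-point energy is the vibrational energy that a molecule keeps even at absolute zero. With it in place, you reach a barrier in electronic energy with zero-point energy above the reactant at its lowest located minimum at ωB97M-V/def2-TZVP//B3LYP-D3(BJ)/def2-SVP in the gas phase that comes to 27.7 kcal/mol. Next comes a barrier in enthalpy above the reactant at its lowest located minimum at ωB97M-V/def2-TZVP//B3LYP-D3(BJ)/def2-SVP in the gas phase that comes to 27.4 kcal/mol. The calculation then arrives at a barrier in free energy (harmonic, 1 atm) above the reactant at its lowest located minimum at ωB97M-V/def2-TZVP//B3LYP-D3(BJ)/def2-SVP in the gas phase that comes to 28.0 kcal/mol. Treat the low modes another way and you meet a barrier in free energy (low modes after Grimme, 1 atm) above the reactant at its lowest located minimum at ωB97M-V/def2-TZVP//B3LYP-D3(BJ)/def2-SVP in the gas phase that comes to 27.9 kcal/mol. Change the standard state as well, and you have a barrier in free energy (low modes after Grimme, 1 M) above the reactant at its lowest located minimum at ωB97M-V/def2-TZVP//B3LYP-D3(BJ)/def2-SVP in the gas phase that comes to 27.9 kcal/mol.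

Where does the count start? Every barrier so far began at one and the same zero. The path offers a starting point of its own, and from there you read a barrier in electronic energy above the minimum at the reactant end of the path at ωB97M-V/def2-TZVP//B3LYP-D3(BJ)/def2-SVP in the gas phase that comes to 28.2 kcal/mol.

And where does the step lead? The path ends with a reaction energy in electronic energy between the minima at the two ends of the path at ωB97M-V/def2-TZVP//B3LYP-D3(BJ)/def2-SVP in the gas phase that comes to 26.9 kcal/mol. The two sides show a reaction energy in electronic energy between the separate, relaxed molecules of the two sides at ωB97M-V/def2-TZVP//B3LYP-D3(BJ)/def2-SVP in the gas phase that comes to 26.9 kcal/mol. The calculation also holds a reaction energy in electronic energy between the minima at the two ends of the path at B3LYP-D3(BJ)/def2-SVP in the gas phase that comes to 33.6 kcal/mol. The blind forecast of 15.0 kcal/mol for the reaction energy in electronic energy between the separate, relaxed molecules of the two sides at ωB97M-V/def2-TZVP//B3LYP-D3(BJ)/def2-SVP in the gas phase lies 11.9 kcal/mol under the calculated value.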